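Start with what stays put: every bond, every ring and both side chains are the same on both sides of this step, and only the fold of the central ring differs. Here is the molecule: `C(CSc1ccc2c(cccc2)c1)[C:6](=[O:5])[N:4]1[CH2:8][CH2:1][N:3]([C@@H:2](C)c2cc3ccccc3o2)[CH2:7][CH2:9]1`. Find the saturated ring C1-C8-N4-C9-C7-N3, with its nitrogens facing each other across it. On N3 sits C2, a carbon that bears a methyl group and a benzofuran, joined at the furan carbon beside the ring oxygen. On N4 sits C6, an amide carbon carrying O5, and from C6 an ethylene chain runs through sulfur to a naphthalene. Structures and energies were obtained with OrbMol v2 (a neural network potential). What does the moving part do? The step is a piperazine ring leaving its chair. The drawing leaves the rest open, and each answer comes from the three points you are about to walk through. Where does C2 stand at the start? The chair is the one in which C2 on N3 is equatorial. What shape does the ring reach? The two minima are a chair and a boat-like form. Does N4 keep its shape along the way? The sum of the three bond angles at N4 is about 360° in the chair, 360° at the top and about 360° in the boat-like form. And N3, with C2 on it? The sum of the three bond angles at N3 goes from about 340° in the chair to 340° at the top and to about 345° in the boat-like form. The potential imitates ωB97M-V with def2-TZVPD. How far does the amide turn about N4-C6? The tilt about N4-C6, counted from flat, is about 5° at the top. Values are gas-phase electronic energy, measured from the starting form, unless said otherwise. The ring needs a climb of 8.9 kcal/mol in electronic energy to the saddle point. The end lies 5.1 kcal/mol above the start in electronic energy. The boat-like form faces a return barrier of 3.8 kcal/mol in electronic energy. Now add heat and vibration: this step carries a free energy barrier of 8.8 kcal/mol at 298 K (Grimme's treatment of low modes). The path started from a single initial conformer. In free energy at 298 K the end lies at 5.1 kcal/mol against the start. Other ways out of this chair, and the other chair, were not computed.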